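`C[C:5](=O)[O:6]/[C:7](C)=[CH:9]\[C:2](C1OCCO1)=[O:3]>>C[C:5](=O)[O:3]/[C:2](C1OCCO1)=[CH:9]\[C:7](C)=[O:6]`

`C[C:5](=O)[O:6]/[C:7](C)=[CH:9]\[C:2](c1ccoc1)=[O:3]>>C[C:5](=O)[O:3]/[C:2](c1ccoc1)=[CH:9]\[C:7](C)=[O:6]`

Taken from left to right as drawn, the one reaction is a 1,5-shift of an acyl group between the two oxygens of an enol ester of a 1,3-dicarbonyl compound and so is the other.

The 1,3-dioxolan-2-yl member and the 3-furyl member share one chain of five reacting atoms, O6, C7, C9, C2 and O3, and one acetyl group with its carbonyl carbon C5. The left-hand side of each reaction is an enol ester: C5 is bonded to O6, O6 stands on C7, which bears a methyl group, and C2 is a ketone carbon. The right-hand side is again an enol ester, now with C5 bonded to O3, O3 on C2, and C7 as the ketone carbon of an acetyl group. O3-C5 is the new bond, and O6-C5 is lost. C2-C9 and C7-O6 each rise to a double bond, while O3-C2 and C9-C7 each drop to a single bond. The one group changed between the members stands on C2, an atom whose bonds change, on both sides of the reaction. In the 1,3-dioxolan-2-yl member, that group is joined to C2 through its ring carbon between two oxygens. In the 3-furyl member, it is joined to C2 through a ring carbon that has no bond to the ring oxygen. Each of these groups is a five-membered ring.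

The four numbers rest on the structures optimised in the gas phase; a difference of 1.0 kcal/mol or less is too close to call; above that, the lower reaction energy is the more negative or less positive one; one definition serves both members: right-hand side less left-hand side, taken between the reactant and the product, each at its lowest located minimum; the four reaction energies are electronic energies, computed at B3LYP-D3(BJ)/def2-SVP.

In the gas phase the reaction energy of the 1,3-dioxolan-2-yl member is -2.1 kcal/mol and that of the 3-furyl member 0.0 kcal/mol; the 1,3-dioxolan-2-yl member's reaction energy is the lower of the two, by 2.1 kcal/mol.

In a conductor-like polarizable continuum model of toluene the 1,3-dioxolan-2-yl member shows a reaction energy of -1.8 kcal/mol, the 3-furyl member one of -0.1 kcal/mol, so that the 1,3-dioxolan-2-yl member lies 1.7 kcal/mol lower.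

Run the 3-furyl member's reaction forwards and the 1,3-dioxolan-2-yl member's backwards, on paper: the energy of that exchange is the 3-furyl member's reaction energy less the 1,3-dioxolan-2-yl member's.

The step from the gas phase to the conductor-like model of toluene changes the reaction energy of the 1,3-dioxolan-2-yl member by +0.3 kcal/mol and that of the 3-furyl member by -0.1 kcal/mol: the difference goes from +2.1 kcal/mol to +1.7 kcal/mol, a change of 0.4 kcal/mol.

For 292 pairs from 222 reactions of the class, 0.2 kcal/mol is the median size of a difference's change, 0.1 kcal/mol that of a reaction energy's shift; in eight pairs out of ten the change is 0.4 kcal/mol or less; of 76 pairs with a lower member in the gas phase, that member is still the lower in the conductor-like model of toluene in 63, the other one in none, and the call is too close in 13; this pair is part of that count.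

For one more pair from the class, estimate the difference in the conductor-like model of toluene by the one in the gas phase; eight times out of ten the two lie within 0.4 kcal/mol; the ranking is kept in 63 of 76 ranked pairs; for a single reaction energy the median shift, 0.1 kcal/mol, is not above the 0.2 kcal/mol by which a difference changes; what is measured is the change of medium, not the error of the continuum model.

Carried over unchanged, this pair's difference would be off by 0.4 kcal/mol, within the 0.4 kcal/mol allowed; and the 1,3-dioxolan-2-yl member keeps the lower reaction energy from the gas phase to the conductor-like model of toluene.

How often such an estimate holds was counted on some computed cases of the class; for further cases it may hold less often.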